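`CC[N+:4](=[CH2:7])[O-:2].N#CC[CH:5]=[CH2:3]>>CC[N:4]1[CH2:7][C@@H:5](CC#N)[CH2:3][O:2]1`

`c1ccc([N+:4](=[CH2:7])[O-:2])cc1.N#CC[CH:5]=[CH2:3]>>N#CC[C@H:5]1[CH2:7][N:4](c2ccccc2)[O:2][CH2:3]1`

Each of the two reactions drawn here, read from left to right, is a 1,3-dipolar cycloaddition of a nitrone to an alkene.

The single change between the two structures is the group on N4: the ethyl member carries an ethyl group there, the phenyl member a phenyl group. Everything else in the drawings is common to both reactions, apart from the configuration drawn at C5 in the products, which is arbitrary, since each reaction gives both enantiomers. Each nitrone has N4 doubly bonded to the methylene carbon C7 and singly bonded to O2, with a formal positive charge on N4 and a formal negative charge on O2. The alkene is the same molecule in both members: the terminal methylene carbon C3 is doubly bonded to C5, and C5 bears a cyanomethyl group. Two new bonds form, C7-C5 and O2-C3. C7-N4 drops to a single bond, and C5-C3 drops to a single bond; none of the drawn bonds breaks. The changed group stands directly on N4, which forms no new bond and is the neighbour of C7 and of O2, the two nitrone atoms that do. Each product is neutral and holds a saturated ring of five atoms, running N4, C7, C5, C3, O2 and back to N4. The ethyl or phenyl group stays on the ring nitrogen N4, and the cyanomethyl group stays on C5.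

The two barriers have the same kind of zero: the separated molecules; no structure is optimised anew for either level: the geometries are those of B3LYP-D3(BJ)/def2-SVP; gaps of 1.0 kcal/mol or less are left uncalled; every barrier below is an electronic energy in the gas phase. The barriers at B3LYP/def2-SVP are 15.5 kcal/mol for the ethyl member and 11.2 kcal/mol for the phenyl member; between the two lies a gap of 4.3 kcal/mol, the phenyl member being the lower. At B3LYP-D3(BJ)/def2-SVP the barrier is 8.3 kcal/mol for the ethyl member and 3.7 kcal/mol for the phenyl member, a gap of 4.6 kcal/mol with the phenyl member as the lower. The barriers move by -7.2 kcal/mol for the ethyl member and by -7.5 kcal/mol for the phenyl member between B3LYP/def2-SVP and B3LYP-D3(BJ)/def2-SVP; taken as the phenyl member's barrier less the ethyl member's, the gap is -4.3 kcal/mol at B3LYP/def2-SVP and -4.6 kcal/mol at B3LYP-D3(BJ)/def2-SVP, a move of 0.3 kcal/mol. Over 161 counted pairs, made of 208 reactions of this class, a gap moves by 0.6 kcal/mol in the median where a barrier moves by 8.5 kcal/mol (sizes alone), and by 1.1 kcal/mol or less in eight pairs of ten; of the 95 pairs whose gap is called at B3LYP/def2-SVP, the order at B3LYP-D3(BJ)/def2-SVP is the same in 84, the reverse in none and too close to call in 11; this pair is among those counted. For a further pair of this class, the gap at B3LYP/def2-SVP carries over to B3LYP-D3(BJ)/def2-SVP as it is, within 1.1 kcal/mol in eight cases of ten; the barriers themselves move at least twice as far: 8.5 kcal/mol in the median against 0.6 kcal/mol; the 1.1 kcal/mol comes from the spread of the gaps' moves and says nothing of the error of either level. Worked on this pair: a move of 0.3 kcal/mol, within the allowance of 1.1 kcal/mol; the pair's order holds: the phenyl member has the lower barrier at B3LYP/def2-SVP and at B3LYP-D3(BJ)/def2-SVP.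

How often such an estimate holds was counted on some computed cases of the class; for further cases it may hold less often.

Each member's transition state is the exo one; the endo paths are not compared here.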